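The bonds to be made and broken in `CCC[C:3]#[N+:4][S-:1].CCOC(=O)[C:7]#[CH:8]>>CCC[c:3]1[n:4][s:1][c:7](C(=O)OCC)[cH:8]1` are these: C3-C8 and S1-C7 form, while no bond is broken outright, and C3-N4 and C8-C7 stay in place and decrease in bond order. The left-hand partner `CCC[C:3]#[N+:4][S-:1]` is a nitrile sulfide: a propyl chain on C3, a triple bond from C3 to N4, and a single bond from N4 to S1, with a formal positive charge on N4 and a formal negative charge on S1. The right-hand partner `[CH:8]#[C:7]C(=O)OCC` is ethyl propiolate, an alkyne whose C7 carries the ester group and whose C8 carries one hydrogen. Read as one unit, the chain of S1, N4 and C3 has S1 and C3 as its two ends, and the alkyne offers its two carbons, C7 and C8. The product `CCC[c:3]1[cH:8][c:7](C(=O)OCC)[s:1][n:4]1` has a five-membered ring that holds one sulfur, one nitrogen and three carbons, and it is an isothiazole. Walking round the ring as drawn gives S1, N4, C3, C8, C7 and back to S1. The alkyne has two different ends, so two orientations are open to it. The drawn orientation joins the ester-bearing carbon to sulfur and the hydrogen-bearing carbon to the carbon with the propyl chain. The ester group therefore ends on the ring carbon beside sulfur, and the propyl chain on the ring carbon beside nitrogen. The nitrogen-sulfur bond stands in both structures as drawn, and the product carries no formal charges. What remains to be asked is how high the barrier of this step is.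

Energies are electronic, at B3LYP-D3(BJ)/def2-SVP; the barrier is counted from the complex of the two partners; each number in a solvent rests on single points at the gas-phase geometries and is set against the gas phase; 0.5 kcal/mol or less counts as about the same. For this step the calculation finds a barrier of 12.0 kcal/mol in the gas phase. The conductor-like model raises the barrier by 0.1 kcal/mol in acetonitrile and leaves it unchanged to the tenth of a kcal/mol in toluene: both count as about the same as in the gas phase. SMD lowers the barrier by 0.3 kcal/mol in acetonitrile and lowers it by 0.2 kcal/mol in toluene: both count as about the same as in the gas phase. The conductor-like model and SMD lie within 0.5 kcal/mol of each other in the barrier, for each solvent. Charges are IAO charges. The labelled atoms are, as drawn, S1, N4 and C3 of the nitrile sulfide and C7 and C8 of the alkyne; at them C3-C8 and S1-C7 form, and C3-N4 and C8-C7 decrease in bond order. Signs aside, the labelled atoms bear about as much charge at the transition state as at the reactant end of the path. Of every 100 steps computed alike whose labelled atoms bear about as much charge, signs aside, at the transition state, acetonitrile in the conductor-like model lowers the barrier in 48, leaves it about the same in 35 and raises it in 17: this step is one of the 35 with about the same barrier; in SMD acetonitrile leaves this step's barrier about the same.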